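Student: I have one saddle point and several levels of theory, so what does each level do to the barrier of this step?

Tutor: Start with the bonds in the step itself, `C[C:4](CC#N)=[CH2:3].Clc1ccc([C:6](=[O:2])[O:9][OH:1])cc1>>C[C@@:4]1(CC#N)[CH2:3][O:1]1.Clc1ccc([C:6]([OH:2])=[O:9])cc1`. Three bonds form: C3-O1 and C4-O1 close a three-membered ring, and H1-O2 is the new bond that takes up the hydrogen. Two bonds break, O1-O9 and O1-H1. Within the new ring, C3-C4 drops to a single bond. In the acid product, C6-O2 drops to a single bond and O9-C6 rises to a double bond.

The step drawn here, read from left to right, is an epoxidation of an alkene by a peracid (the Prilezhaev reaction).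

All of these changes pass through one saddle point. The calculation located it, along with the minima on both sides, at B3LYP-D3(BJ)/def2-SVP, and those geometries stay as they are: each other level is a single point on them. Two questions are open. What does going from the geometry's own level to each other level do to the barrier? And how high is the barrier at each level? Here the level is B3LYP-D3(BJ)/def2-SVP in the gas phase, energies are told in electronic energy and a barrier is measured from the separated molecules, save where something else is named.

Begin with the one single point whose basis set stands apart from those of the other two. From B3LYP-D3(BJ)/def2-SVP to M06-2X/6-31G(d)//B3LYP-D3(BJ)/def2-SVP the barrier, counted from the separated molecules, rises by 12.7 kcal/mol; both barriers are in electronic energy in the gas phase.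

The other two single points share one basis set, and we take them one functional after the other. From B3LYP-D3(BJ)/def2-SVP to PBE0-D3(BJ)/def2-TZVP//B3LYP-D3(BJ)/def2-SVP the barrier, counted from the separated molecules, rises by 5.2 kcal/mol; both barriers are in electronic energy in the gas phase. From B3LYP-D3(BJ)/def2-SVP to ωB97X-D/def2-TZVP//B3LYP-D3(BJ)/def2-SVP the barrier, counted from the separated molecules, rises by 11.2 kcal/mol; both barriers are in electronic energy in the gas phase.

Now for the barriers themselves, in the same order. The geometry's own level has a barrier of 11.4 kcal/mol at B3LYP-D3(BJ)/def2-SVP in the gas phase, in electronic energy, above the separated molecules. The first single point comes to a barrier of 24.1 kcal/mol at M06-2X/6-31G(d)//B3LYP-D3(BJ)/def2-SVP in the gas phase, in electronic energy, above the separated molecules. The second carries a barrier of 16.6 kcal/mol at PBE0-D3(BJ)/def2-TZVP//B3LYP-D3(BJ)/def2-SVP in the gas phase, in electronic energy, above the separated molecules. The third carries a barrier of 22.6 kcal/mol at ωB97X-D/def2-TZVP//B3LYP-D3(BJ)/def2-SVP in the gas phase, in electronic energy, above the separated molecules.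

One question remains: what lies between the starting molecules and the products at each level? The geometry's own level gives a -50.2 kcal/mol reaction energy at B3LYP-D3(BJ)/def2-SVP in the gas phase, in electronic energy, between the separate, relaxed molecules of the two sides. The first single point comes to a -55.9 kcal/mol reaction energy at M06-2X/6-31G(d)//B3LYP-D3(BJ)/def2-SVP in the gas phase, in electronic energy, between the separate, relaxed molecules of the two sides. The second carries a -52.4 kcal/mol reaction energy at PBE0-D3(BJ)/def2-TZVP//B3LYP-D3(BJ)/def2-SVP in the gas phase, in electronic energy, between the separate, relaxed molecules of the two sides. The third carries a -52.9 kcal/mol reaction energy at ωB97X-D/def2-TZVP//B3LYP-D3(BJ)/def2-SVP in the gas phase, in electronic energy, between the separate, relaxed molecules of the two sides.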